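Four bonds change in `C=[C:9]([O:2]N)[CH:6](N)[O:8]C>>C=[C:9]([O:8]C)[CH:6](N)[O:2]N`. The molecule as drawn is a terminal alkene whose inner carbon carries an aminooxy group and, next to it, a carbon bearing an amino group and a methoxy group. The two oxygen substituents exchange their carbons: C6-O2 forms, C9-O8 forms, C6-O8 breaks and C9-O2 breaks, and the reacting atoms make a ring of four atoms at the transition state.

Reactant end of the path, transition state, product end: in that order, the Wiberg orders (IAO basis, at B3LYP-D3(BJ)/def2-SVP) of the bonds that change: C6-O2 0.02, 0.14, 0.90; C9-O8 0.03, 0.40, 1.09; C6-O8 0.95, 0.26, 0.01; C9-O2 1.02, 0.32, 0.03. C6 is the saturated carbon that holds the amino group, and both of its oxygen partners are involved: of the bonds that form or break, C6-O8, which breaks, has come furthest at the transition state, 74% of its change in bond order, and C6-O2, which forms, least, 13%. Over the bonds that form or break (C6-O2, C9-O8, C6-O8 and C9-O2) the synchronicity at the transition state comes to 0.67; at 1 all of them would have gone through the same share of their change in bond order. C9 is the inner carbon of the alkene, the atom at which one oxygen is exchanged for the other. C9-O2 and C9-O8 make up 45% and 43% of the stretching of the four forming and breaking bonds in the transition state's imaginary mode (749i cm-1): the largest shares.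

Again reactant end, transition state, product end of the path: the labelled atoms' IAO charges, at B3LYP-D3(BJ)/def2-SVP, in e: C6 0.19, 0.17, 0.18; O8 -0.38, -0.51, -0.30; C9 0.19, 0.21, 0.19; O2 -0.28, -0.53, -0.35. O2 is the oxygen of the aminooxy group, bonded to nitrogen throughout, and O8 is the oxygen of the methoxy group, bonded to its methyl carbon throughout; in the calculation, at the transition state O2 is more negative than at the reactant end of the path, by 0.25 e, and than at the product end, by 0.18 e; at the transition state O8 is more negative than at the reactant end of the path, by 0.13 e, and than at the product end, by 0.21 e. The Wiberg orders of an atom's own changing bonds, summed at the reactant end of the path, then at the transition state, then at the product end: O2 (C6-O2 and C9-O2): 1.04, 0.46, 0.93, with its lowest value at the transition state; O8 (C9-O8 and C6-O8): 0.98, 0.66, 1.10, with its lowest value at the transition state. Lowest at the transition state, by 0.10 or more against both ends, in 95, neither lowest nor highest by that much in 5, highest in 0: that is how the sum of the orders of an atom's changing bonds stands in every 100 labelled atoms, in the steps computed for this set as this one was, that have two or more such bonds and are more negative at the transition state than at either end of the path; O2 is among the 95 with the lowest sum at the transition state; O8 is among the 95 with the lowest sum at the transition state. For this exchange of O2 and O8 between the two neighbouring carbons the calculation gives a barrier in electronic energy above the minimum at the reactant end of the path at ωB97M-V/def2-TZVP//B3LYP-D3(BJ)/def2-SVP in the gas phase that comes to 90.8 kcal/mol.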